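The oxazol-2-yl member is drawn as `Fc1ccc([C:7]#[N+:8][CH2-:2])cc1.c1coc(C[C:6]#[CH:5])n1>>Fc1ccc([C:7]2=[N:8][CH2:2][CH:5]=[C:6]2Cc2ncco2)cc1`, and the methoxymethyl member as `Fc1ccc([C:7]#[N+:8][CH2-:2])cc1.COCC[C:6]#[CH:5]>>COCC[C:6]1=[CH:5][CH2:2][N:8]=[C:7]1c1ccc(F)cc1`.

As drawn, from left to right, either reaction is a 1,3-dipolar cycloaddition of a nitrile ylide to an alkyne.

Both members start from one and the same nitrile ylide. A phenyl ring with fluorine at its para position is bonded to C7; C7 is joined by a triple bond to N8, which carries the formal positive charge; N8 is bonded to the methylene carbon C2, which carries the formal negative charge. The partner in each member is a terminal alkyne: C5 bears the hydrogen, and C6 bears a methylene group. Two bonds form, C7-C6 and C2-C5, and none breaks as drawn. C6-C5, a triple bond in the alkyne, is a double bond in the product, and C7-N8 likewise goes from a triple to a double bond. The one group that is changed stands on the methylene carbon attached to C6: in the oxazol-2-yl member it is an oxazole ring, bonded through the carbon between its oxygen and nitrogen; in the methoxymethyl member it is a methylene carbon bearing a methoxy oxygen. Between the group and C6 stands that methylene carbon: the group lies on no reacting atom and next to none. Each product is a five-membered ring of four carbons and one nitrogen, with one carbon-nitrogen double bond and one carbon-carbon double bond. Going round it, the ring atoms are C7, N8, C2, C5 and C6: the fluorophenyl ring stays on C7, C2 is a methylene carbon, C5 keeps its hydrogen, and C6 carries the methylene carbon with the oxazol-2-yl or methoxymethyl group.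

At 1.0 kcal/mol or less a gap counts as too close to call; either member's barrier starts from the separated molecules; one set of geometries, from the gas phase, serves both media; the barriers are given in electronic energy, all of them at B3LYP-D3(BJ)/def2-SVP. The barriers in the gas phase are 2.4 kcal/mol for the oxazol-2-yl member and 6.2 kcal/mol for the methoxymethyl member, a gap of 3.8 kcal/mol with the oxazol-2-yl member as the lower. For the oxazol-2-yl member the barrier in a conductor-like polarizable continuum model of toluene is 3.5 kcal/mol, for the methoxymethyl member it is 6.9 kcal/mol: the oxazol-2-yl member has the lower barrier, by 3.4 kcal/mol. From the gas phase to the conductor-like model of toluene the oxazol-2-yl member's barrier moves by +1.1 kcal/mol and the methoxymethyl member's by +0.7 kcal/mol; with its sign, as the methoxymethyl member's barrier less the oxazol-2-yl member's, the gap reads +3.8 kcal/mol and then +3.4 kcal/mol: a move of 0.4 kcal/mol. Over 242 counted pairs, made of 245 reactions of this class, a gap moves by 0.2 kcal/mol in the median where a barrier moves by 1.0 kcal/mol (sizes alone), and by 0.5 kcal/mol or less in eight pairs of ten; where the gap is called in the gas phase, in 167 pairs, the order holds in the conductor-like model of toluene in 159, turns in none and is too close to call in 8; this pair is one of those counted. With a further pair of the class in view, the gap in the gas phase carries over to the conductor-like model of toluene as it is, within 0.5 kcal/mol in eight cases of ten; the barriers themselves move at least twice as far: 1.0 kcal/mol in the median against 0.2 kcal/mol; none of these numbers says how accurate the continuum model is. The gap of this pair moves by 0.4 kcal/mol, which lies within the 0.5 kcal/mol that covers eight cases of ten; the oxazol-2-yl member has the lower barrier in the gas phase and in the conductor-like model of toluene alike: the order holds.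

How often such an estimate holds was counted on some computed cases of the class; for further cases it may hold less often.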